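`[Pd+:1]([c:6]1cn([C@H]2[C@H](CO)[C@@H](CO)S2)c(=O)nc1N)(<-[OH:5][B-:2]([c:3]1ccc(F)cc1)(O)O)<-[P:4](c1ccccc1)(c1ccccc1)c1ccccc1`

Next to palladium Pd1 sit the ring carbon C6 of a cytosine base, the oxygen O5 of a boronate and the phosphorus P4. The step reads: `[Pd+:1]([c:6]1cn([C@H]2[C@H](CO)[C@@H](CO)S2)c(=O)nc1N)(<-[OH:5][B-:2]([c:3]1ccc(F)cc1)(O)O)<-[P:4](c1ccccc1)(c1ccccc1)c1ccccc1>>[Pd:1]([c:6]1c(nc(n([C@@H]2S[C@@H]([C@H]2CO)CO)c1)=O)N)(<-[OH:5][B:2](O)O)(<-[P:4](c1ccccc1)(c1ccccc1)c1ccccc1)[c:3]1ccc(F)cc1`. Behind both energies and geometries stands the neural network potential OrbMol v2. P4 belongs to triphenylphosphine. The boron B2 carries O5, two hydroxyl groups and, through C3, a para-fluorophenyl ring. The cytosine base carries a thietane at its ring nitrogen, and that ring bears two hydroxymethyl groups. C3 already touches Pd1 at the start, though the drawing shows no bond between the two. Counting that contact, Pd1, O5, B2 and C3 make a ring of four atoms. What happens here is an aryl transfer from boron to palladium (a transmetalation). The bond Pd1-C3 is completed, and C3-B2 is lost. This is one step of the cycle, from a complex treated as formed.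

The forecaster, seeing only the drawing, reasoned first from the charges: a cationic palladium centre paired with an anionic boronate ought to drive the transfer by itself. It judged O5 a good bridge that held boron close, while the electron-rich ring carbon C6 opposite it weakened the link to palladium and kept O5 labile without stopping the step. The site opposite P4 looked open, and C3 already leaned into it, so the ring of Pd1, O5, B2 and C3 had only to tighten. As C3 passed from a loose contact to a true sigma bond, B2 was thought to relax towards a flat neutral boric acid held through O5. The para fluorine was rated a small brake on the ipso carbon, and placing C3 opposite the phosphine a mild penalty that pushed the barrier up somewhat. From a boronate already activated and in place, the forecaster expected a modest barrier and an early to central saddle point. It pictured the forming bond still somewhat stretched there, the breaking bond only partly extended, and a clearly exothermic descent afterwards.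

The potential was trained to match ωB97M-V with def2-TZVPD. The forecast can now be set against the calculated path, beginning with the energy. Energies are gas-phase electronic energy, counted from the starting form. The step has to cross a barrier of 11.5 kcal/mol. The path started from one initial conformer. The guess for the barrier, 10.5 kcal/mol, came out 1.0 kcal/mol too low. The end lies at -0.6 kcal/mol against the start, which counts as level. With this potential and from this starting form, the step is less exothermic than the forecaster expected.

What happens around the metal along the path? Pd1-C6 is 1.98 Å at all three points. Pd1-P4 goes from 2.24 Å through 2.30 Å at the top to 2.37 Å. Around Pd1, C3 faces P4 and O5 faces C6 at the top. What becomes of the ring of four atoms and the boron centre? The angle C3-Pd1-O5 is 70° at the outset, 80° at the top and 90° at the finish. B2-O5 is 1.55 Å at the outset, 1.47 Å at the top and 1.40 Å at the finish. The total of the angles between the oxygens at B2 moves from 329° through 343° at the top to 360°. How far has the aryl group travelled at the saddle point? Pd1-C3 runs from 2.30 Å at the outset to 2.14 Å at the top and to 2.03 Å at the finish. On the forming bond at the transition state the forecaster named 2.25 Å, which is 0.11 Å too long. At the outset C3-B2 is 1.66 Å, at the top 2.01 Å. The forecast of 1.85 Å for the breaking bond at the transition state was 0.16 Å too short.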